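Let us stand at the board and start where the forecaster started, with the two structures and nothing else: `Cc1cc([N+](=O)[O-])c[n:4][c:2]1[N:6]=[N+:9]=[N-:3]>>Cc1cc([N+](=O)[O-])c[n:4]2[c:2]1[n:6][n:9][n:3]2`. The step drawn here, read from left to right, is an azide-tetrazole ring closure. We read the drawing slowly. The left side is a six-membered ring bearing a methyl group and a nitro group. Its one ring nitrogen is N4, and the chain of three nitrogens N6, N9 and N3 hangs on C2, the carbon next to N4. The methyl group stands on the other neighbour of C2, and the nitro group stands on the carbon across the ring from C2. The right side has a five-membered ring fused to the six-membered one. The one bond drawn as new is N4-N3.

The forecaster's first thought was that the lone pair on N4 would attack N3, the end of the chain. It pictured a concerted closure in which the azide would bend from linear toward the shape of the ring. The forecaster reasoned that nothing else would break, so the barrier should mainly be the cost of bending the azide and the cost to the pyridine ring as N4 turned into a bridgehead with positive character. The forecaster argued that the nitro group would pull electron density from the whole ring. That pull should weaken N4 as a donor, and it should also disfavour the closed form. The forecaster expected the methyl group to offset this only slightly. The forecaster judged that the nitro group would raise the barrier above that of the same ring without substituents. The forecaster concluded with a figure for the barrier, and it expected an N4-N3 distance at the saddle point well short of the final ring bond yet much closer than the open-chain contact. It expected a central transition state, clearly neither early nor late.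

Now we open the calculation and take the path as it comes. The path has a single stage. We follow the new bond along that path, and the optimised saddle point has N4-N3 measuring 1.97 Å at the transition state. The forecast of 1.98 Å for N4-N3 proved 0.01 Å too long, which counts as a hit. Down the path, the closed ring has N4-N3 measuring 1.36 Å at the product end of the path.

A word on the quantities we use next: the bond orders are of Wiberg's kind, in the IAO basis and the charges are IAO charges, at B3LYP-D3(BJ)/def2-SVP. We write the charges side by side on the board, and the ring nitrogen carries -0.31 e on N4 at the reactant end of the path, next to -0.17 e on N4 at the transition state. The end of the chain gets the same treatment, with -0.10 e on N3 at the reactant end of the path, next to -0.05 e on N3 at the transition state. Bond orders come next. The new bond carries a bond order of 0.46 for N4-N3. Along the chain we read a bond order of 1.22 for C2-N6 and a bond order of 2.11 for N9-N3. N4-N3 has made 38% of its change in bond order. As for the look of the saddle point, the blind forecast that the transition state would be central does not hold: the saddle point is early.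

We turn to the energies, and for these unless something else is named, an energy here is an electronic energy at ωB97M-V/def2-TZVP on geometries from B3LYP-D3(BJ)/def2-SVP in the gas phase and a barrier is counted from the reactant at its lowest located minimum. The two ends of the step stand apart by a reaction energy of -2.4 kcal/mol at ωB97M-V/def2-TZVP//B3LYP-D3(BJ)/def2-SVP in the gas phase, in electronic energy, between the reactant and the product, each at its lowest located minimum. Then we try the continuum media on the climb. Going from the gas phase to a conductor-like polarizable continuum model of toluene at B3LYP-D3(BJ)/def2-SVP, in electronic energy, moves the barrier, counted from the reactant at its lowest located minimum, by 0.3 kcal/mol: the two values count as about the same. Going from the gas phase to the SMD (solvation model based on density) continuum model of toluene at B3LYP-D3(BJ)/def2-SVP, in electronic energy, moves the barrier, counted from the reactant at its lowest located minimum, by 0.9 kcal/mol: the two values count as about the same. Going from the gas phase to a conductor-like polarizable continuum model of acetonitrile at B3LYP-D3(BJ)/def2-SVP, in electronic energy, moves the barrier, counted from the reactant at its lowest located minimum, by 0.5 kcal/mol: the two values count as about the same. Going from the gas phase to the SMD (solvation model based on density) continuum model of acetonitrile at B3LYP-D3(BJ)/def2-SVP, in electronic energy, lowers the barrier, counted from the reactant at its lowest located minimum, by 1.4 kcal/mol. That leaves the climb itself, across the methods on the board. Keeping the structures of the saddle point and of the minima on both sides as B3LYP-D3(BJ)/def2-SVP gave them, the barrier in electronic energy above the reactant at its lowest located minimum in the gas phase is 20.8 kcal/mol at B3LYP-D3(BJ)/def2-SVP, 18.1 kcal/mol at B3LYP-D3(BJ)/6-31G(d), 21.1 kcal/mol at PBE0-D3(BJ)/def2-SVP, 22.2 kcal/mol at ωB97X-D/def2-SVP and 20.4 kcal/mol at ωB97M-V/def2-TZVP. The blind forecast of 24.0 kcal/mol for the barrier in electronic energy above the reactant at its lowest located minimum at ωB97M-V/def2-TZVP//B3LYP-D3(BJ)/def2-SVP in the gas phase proved 3.6 kcal/mol too high.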